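In `CS[C:1](=[S:6])[O:8][c:2]1cccc(C2CC2)c1>>CS[C:1]([S:6][c:2]1cccc(C2CC2)c1)=[O:8]`, the carbon C1 of the reactant carries three groups: a methylsulfanyl group, joined through its sulfur atom, the doubly bonded sulfur S6 and the singly bonded oxygen O8. The step drawn here, read from left to right, is a 1,3 shift of an aryl group from oxygen to sulfur in O-aryl thiono compounds. On the reactant side, O8 is the single atom between C1 and the benzene ring, with one single bond to C1 and one to the ring carbon C2. S6 is a terminal atom, bonded to C1 alone. C1 carries no hydrogen. C2 carries no hydrogen either, and each of its two ring neighbours carries one. A cyclopropyl group stands on the ring, meta to C2. On the product side, C1 carries the methylsulfanyl group, the doubly bonded oxygen O8 and the singly bonded sulfur S6. Here O8 is the terminal atom, bonded to C1 alone, and S6 is the link between C1 and the ring, with one single bond to C1 and one to C2. C2-S6 is the new bond, and C2-O8 is lost. O8-C1 rises to a double bond, and C1-S6 drops to a single bond. The two levels differ in how the energy is computed, not in the structures: the geometries are those of B3LYP-D3(BJ)/def2-SVP; reaction energies are differences between the reactant and the product, each at its lowest located minimum; electronic energies in the gas phase are used throughout. At M06-2X/def2-TZVP this step's reaction energy is -13.4 kcal/mol; at ωB97M-V/def2-TZVP it is -14.6 kcal/mol: the reaction energy shifts by -1.2 kcal/mol. Within the class, over 253 counted steps, the median shift is -1.2 kcal/mol and eight of ten fall between -1.5 kcal/mol and -1.1 kcal/mol; this step is among those counted and lies inside that span. On a further step of the class, its reaction energy at M06-2X/def2-TZVP less 1.2 kcal/mol stands for the one at ωB97M-V/def2-TZVP, usually to within 0.3 kcal/mol, that span's farthest reach from its median; that margin is on the change of level alone. On this step -13.4 kcal/mol less 1.2 kcal/mol gives -14.6 kcal/mol, which is the value computed at ωB97M-V/def2-TZVP to the tenth; taken over unchanged, the value at M06-2X/def2-TZVP would lie 1.2 kcal/mol from the one at ωB97M-V/def2-TZVP.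

How often such an estimate holds was counted on some computed cases of the class; for further cases it may hold less often.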